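Exam question: for the step `C1C[N+:3]([O-:4])=[CH:8]C1.C[C:9](C)=[CH:1]C(F)F>>C[C:9]1(C)[C@@H:8]2CCC[N:3]2[O:4][C@H:1]1C(F)F`, what barrier does each level of theory give, and how far does each single-point level differ from the level of the geometry?

Two bonds have to be made: C8-C9 forms and O4-C1 forms. No drawn bond breaks outright, but C8-N3 drops to a single bond and C9-C1 drops to a single bond. On the left, N3 carries O4 and is double-bonded to C8 in a ring of five atoms. In the alkene, C9 bears two methyl groups and C1 bears the difluoromethyl group. In the product, the formal charges on N3 and O4 are gone, and a new ring runs through C8, C9, C1, O4 and N3, fused to the old one along C8-N3. As drawn, from left to right, this step is a 1,3-dipolar cycloaddition of a nitrone to an alkene.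

At the saddle point the reacting atoms form a ring of five atoms, and the shape is exo. The saddle point and the minima on both sides were optimised at B3LYP-D3(BJ)/def2-SVP, and every other level is a single point on those structures. Three questions are open. What does each single-point level do to the barrier? How high is the barrier at each level? What reaction energy does each level give?

To begin with the convention: unless something else is named, an energy here is an electronic energy at B3LYP-D3(BJ)/def2-SVP in the gas phase and a barrier is counted from the separated molecules.

Take the shifts one level at a time. In electronic energy in the gas phase, the change from B3LYP-D3(BJ)/def2-SVP to M06-2X/def2-TZVP//B3LYP-D3(BJ)/def2-SVP raises the barrier, counted from the separated molecules, by 6.9 kcal/mol. For the second single-point level, in electronic energy in the gas phase, the change from B3LYP-D3(BJ)/def2-SVP to ωB97M-V/def2-TZVP//B3LYP-D3(BJ)/def2-SVP raises the barrier, counted from the separated molecules, by 5.8 kcal/mol. For the third, in electronic energy in the gas phase, the change from B3LYP-D3(BJ)/def2-SVP to ωB97X-D/6-311+G(d,p)//B3LYP-D3(BJ)/def2-SVP raises the barrier, counted from the separated molecules, by 5.5 kcal/mol.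

Now the barriers themselves, in the same order, with the level of the geometry at the head: keeping the structures of the saddle point and of the minima on both sides as B3LYP-D3(BJ)/def2-SVP gave them, the barrier in electronic energy above the separated molecules in the gas phase is 8.0 kcal/mol at B3LYP-D3(BJ)/def2-SVP, 14.9 kcal/mol at M06-2X/def2-TZVP, 13.8 kcal/mol at ωB97M-V/def2-TZVP and 13.5 kcal/mol at ωB97X-D/6-311+G(d,p).

The last question concerns the two ends of the step, the separated molecules on the left and the bicyclic product on the right. The level of the geometry assigns the step a -26.5 kcal/mol reaction energy in electronic energy between the separate, relaxed molecules of the two sides at B3LYP-D3(BJ)/def2-SVP in the gas phase. The first single point on those minima gives a -28.3 kcal/mol reaction energy in electronic energy between the separate, relaxed molecules of the two sides at M06-2X/def2-TZVP//B3LYP-D3(BJ)/def2-SVP in the gas phase. Next comes a -30.2 kcal/mol reaction energy in electronic energy between the separate, relaxed molecules of the two sides at ωB97M-V/def2-TZVP//B3LYP-D3(BJ)/def2-SVP in the gas phase. The remaining entry is a -27.5 kcal/mol reaction energy in electronic energy between the separate, relaxed molecules of the two sides at ωB97X-D/6-311+G(d,p)//B3LYP-D3(BJ)/def2-SVP in the gas phase.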